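`CC(C)/[CH:8]=[S+:4]/[O-:1].CC(C)(C)[C:3]#[CH:7]>>CC(C)[C@H:8]1[S:4][O:1][C:3](C(C)(C)C)=[CH:7]1`

`CC(C)/[CH:8]=[S+:4]/[O-:1].COC(OC)[C:3]#[CH:7]>>COC(OC)[C:3]1=[CH:7][C@H:8](C(C)C)[S:4][O:1]1`

Read from left to right, both reactions drawn here are of one class: each is a 1,3-dipolar cycloaddition of a sulfine (a thiocarbonyl oxide) to an alkyne.

The single change between the two structures lies on C3 of the alkyne: the tert-butyl member carries a tert-butyl group there, and the dimethoxymethyl member carries a dimethoxymethyl group, a carbon bearing one hydrogen and two methoxy groups. The sulfine is the same molecule in each reaction. Its C8 bears one hydrogen and an isopropyl group and is doubly bonded to S4, which has a positive formal charge; S4 is singly bonded to O1, which has a negative formal charge. The alkyne is terminal: C7 bears one hydrogen and is triply bonded to C3. In both members two bonds form, C8-C7 and O1-C3, joining the two ends of the sulfine to the two alkyne carbons. C8-S4 drops to a single bond, and C7-C3 drops to a double bond. The varied group sits directly on a reacting atom, C3, where the new O1-C3 bond forms. Each product holds a ring of five atoms, running through O1, S4, C8, C7 and C3, with the varied group on C3 and the isopropyl group on C8, now a stereocentre.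

The two barriers have one kind of zero: the separated molecules; two barriers that lie 1.0 kcal/mol or less apart count as too close to call; electronic energy and the gas phase hold for every barrier here; the energies at both levels rest on the geometries optimised at B3LYP-D3(BJ)/def2-SVP.

At B3LYP-D3(BJ)/def2-SVP, the tert-butyl member has a barrier of 8.5 kcal/mol and the dimethoxymethyl member one of 10.1 kcal/mol: the two lie 1.6 kcal/mol apart, and the tert-butyl member has the lower barrier.

The tert-butyl member comes to a barrier of 19.9 kcal/mol at ωB97M-V/def2-TZVP, the dimethoxymethyl member to one of 20.3 kcal/mol; at 0.4 kcal/mol apart the two are too close to call.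

The change from B3LYP-D3(BJ)/def2-SVP to ωB97M-V/def2-TZVP moves the tert-butyl member's barrier by +11.4 kcal/mol and the dimethoxymethyl member's by +10.2 kcal/mol; the gap between the two, counted as the dimethoxymethyl member's barrier less the tert-butyl member's, changes from +1.6 kcal/mol to +0.4 kcal/mol, by 1.2 kcal/mol.

Taking the counted pairs of the class together, 562 pairs of 457 reactions, a barrier's move has a median size of 10.3 kcal/mol, a gap's move one of 0.5 kcal/mol, and eight of ten gaps move by no more than 1.1 kcal/mol; of the 276 pairs whose gap is called at B3LYP-D3(BJ)/def2-SVP, the order is kept at ωB97M-V/def2-TZVP by 214, turned round by none and too close to call for 62; this pair is among those counted.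

With a further pair of the class in view, what the gap is at B3LYP-D3(BJ)/def2-SVP serves as the estimate at ωB97M-V/def2-TZVP, and 1.1 kcal/mol is what eight of ten keep within; a single barrier is another matter: its median move, 10.3 kcal/mol, is at least twice the gap's, 0.5 kcal/mol; the 1.1 kcal/mol comes from the spread of the gaps' moves and holds nothing of the error of either level.

The gap of this pair moves by 1.2 kcal/mol, which lies beyond the 1.1 kcal/mol of eight in ten; the order of the two is called at B3LYP-D3(BJ)/def2-SVP and too close to call at ωB97M-V/def2-TZVP.

How often such an estimate holds was counted on some computed cases of the class; for further cases it may hold less often.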